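A: The forecaster saw the two structures, the bonds that change, the level and the medium. It saw no number of the calculation. The step as drawn is `CC[B:3](CC)[C@H:6]1[CH:1]=[CH:9][CH:5]=[C:4]1OC>>CC[B:3](CC)[C:4]1(OC)[CH:6]=[CH:1][CH:9]=[CH:5]1`.

B: What can anyone read off that drawing?

A: There is a five-membered ring. In the reactant, C6 carries a hydrogen and the boron atom B3, which also bears two ethyl groups. C4 is the ring neighbour of C6 and carries the methoxy group. B3-C6 breaks and B3-C4 forms. In the product, C4 carries both the boron and the methoxy group, and C6 keeps its hydrogen. C6-C1 and C5-C9 rise to double bonds, and C4-C5 and C9-C1 drop to single bonds.

B: And the name of the step?

A: The step drawn here, read from left to right, is a [1,5]-sigmatropic shift of a boryl group around a cyclopentadiene ring.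

B: What did the forecaster make of those structures?

A: The forecaster pictured a single slide with boron bridging C4 and C6. It reasoned that the empty p orbital on boron should accept electron density from the diene during the slide.

B: What about the height of the barrier?

A: The forecaster argued that the shift should be fast because of that empty orbital. It reasoned that the oxygen lone pair should enrich the ring and help keep the barrier down.

B: And the two distances?

A: The forecaster expected a compact bridge because the two carbons are neighbours. Both partial bonds should be stretched beyond a normal boron-carbon bond and stay short of breaking.

B: Which way should the saddle point lean?

A: The forecaster thought that the two distances should be close to one another. It concluded that the transition state would be central.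

B: Then let us go to the calculation. How high is the climb?

A: Energies are given in electronic energy at ωB97M-V/def2-TZVP//B3LYP-D3(BJ)/def2-SVP in the gas phase and a barrier is counted from the reactant at its lowest located minimum, unless something else is named. The calculation gives a barrier that comes to 14.7 kcal/mol above the reactant at its lowest located minimum, in electronic energy at ωB97M-V/def2-TZVP//B3LYP-D3(BJ)/def2-SVP in the gas phase. The blind forecast of 13.0 kcal/mol for the barrier in electronic energy above the reactant at its lowest located minimum at ωB97M-V/def2-TZVP//B3LYP-D3(BJ)/def2-SVP in the gas phase lies 1.7 kcal/mol under the calculated value and counts as a hit.

B: And where does the step end?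

A: The step carries a reaction energy that comes to 10.6 kcal/mol between the reactant and the product, each at its lowest located minimum, in electronic energy at ωB97M-V/def2-TZVP//B3LYP-D3(BJ)/def2-SVP in the gas phase.

B: Is the saddle point a true one, and what moves in it?

A: The optimised structure has a single imaginary frequency of 256i cm-1. Of the stretching of the two forming and breaking bonds in the imaginary mode, B3-C4 makes up 31%, and of the stretching of the two forming and breaking bonds in the imaginary mode, B3-C6 makes up 69%.

B: Take the new bond to boron.

A: The computed geometry has a B3-C4 distance of 1.75 Å at the transition state, and the forecast of 2.02 Å for B3-C4 is 0.27 Å longer than the calculated value. Next comes a B3-C4 distance of 1.65 Å at the product end of the path.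

B: And the bond that is being given up?

A: We begin from a B3-C6 distance of 1.61 Å at the reactant end of the path. Then comes a B3-C6 distance of 1.94 Å at the transition state, and the forecast of 1.92 Å for B3-C6 is 0.02 Å shorter than the calculated value and counts as a hit. B3-C6 at the transition state, 1.94 Å, is longer than B3-C4, 1.75 Å.

B: What do the three atoms at the centre of the shift carry?

A: Charges are IAO charges and bond orders are Wiberg bond orders in the IAO basis, at B3LYP-D3(BJ)/def2-SVP. The calculation opens with B3 with a charge of 0.36 e at the reactant end of the path, C6 with a charge of -0.25 e and C4 with a charge of 0.21 e. Then come B3 with a charge of 0.27 e at the transition state, C6 with a charge of -0.18 e and C4 with a charge of 0.13 e.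

B: Now the bond orders, boron first.

A: The two bonds to boron show a bond order of 0.61 for B3-C4 and a bond order of 0.39 for B3-C6.

B: And around the ring?

A: One pair of ring bonds shows a bond order of 1.40 for C6-C1 and a bond order of 1.53 for C5-C9. The other pair shows a bond order of 1.15 for C4-C5 and a bond order of 1.35 for C9-C1.

B: How far have the two bonds to boron come?

A: B3-C4 has covered 73% of the way to its product bond order, and B3-C6 has covered 69% of the way to its product bond order. On average the two forming and breaking bonds stand at 71% of their change in bond order, with a synchronicity of 0.97 at the transition state.

B: Where on the path does that put the saddle point?

A: The blind forecast that the transition state would be central does not hold: the saddle point is late.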